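`[F:4][C:9][F:5].CC(C)(C=O)[C:3]#[CH:6]>>CC(C)(C=O)[C:3]1=[CH:6][C:9]1([F:4])[F:5]`

`[F:4][C:9][F:5].CC(C)(c1ccccc1)[C:3]#[CH:6]>>CC(C)(c1ccccc1)[C:3]1=[CH:6][C:9]1([F:4])[F:5]`

The two reactions drawn here belong to one class: read from left to right, each is an addition of a singlet carbene to an alkyne (a cyclopropene forms).

A single group separates the two structures: the formyl member bears a formyl group where the phenyl member bears a phenyl ring. In both members, one reactant is the same carbene, whose divalent carbon C9 carries the two fluorine atoms F4 and F5. The other reactant is a terminal alkyne, with C3 and C6 joined by the triple bond. C6 carries a hydrogen atom and C3 carries an unlabelled quaternary carbon, which holds two methyl groups and the changed group. The changed group sits on no atom that gains a bond: it is attached to the carbon next to C3. Two bonds form in both members, C9-C6 and C9-C3, and no bond breaks as drawn. C6-C3, drawn triple in the alkyne, is drawn double in the product. Each product is a cyclopropene, a three-membered ring of C3, C6 and C9, with both fluorine atoms on C9, the hydrogen atom on C6 and the quaternary carbon on C3. That carbon still holds the formyl group in the formyl member and the phenyl ring in the phenyl member.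

A gap is called only where it is larger than 1.0 kcal/mol; a barrier means, for both members, the height above the separated molecules; the barriers are given in electronic energy, in the gas phase; the energies at both levels rest on the geometries optimised at B3LYP-D3(BJ)/def2-SVP. The formyl member comes to a barrier of 6.1 kcal/mol at B3LYP-D3(BJ)/def2-SVP, the phenyl member to one of 5.7 kcal/mol; with 0.4 kcal/mol between the two, the barriers are too close to call. At ωB97M-V/def2-TZVP, the formyl member has a barrier of 13.3 kcal/mol and the phenyl member one of 12.2 kcal/mol, a gap of 1.1 kcal/mol with the phenyl member as the lower. Between B3LYP-D3(BJ)/def2-SVP and ωB97M-V/def2-TZVP the two barriers move by +7.2 kcal/mol (the formyl member) and +6.5 kcal/mol (the phenyl member); the phenyl member's barrier less the formyl member's makes a gap of -0.4 kcal/mol before the change and of -1.1 kcal/mol after, a move of 0.7 kcal/mol. With 84 pairs of 41 reactions of this class counted, a barrier's move has a median size of 6.6 kcal/mol, a gap's move one of 0.3 kcal/mol, and eight of ten gaps move by no more than 0.7 kcal/mol; of the 36 pairs whose gap is called at B3LYP-D3(BJ)/def2-SVP, the order at ωB97M-V/def2-TZVP is the same in 22, the reverse in none and too close to call in 14; this pair is among those counted. Should a further pair of this class come up, the gap at ωB97M-V/def2-TZVP is usually found within 0.7 kcal/mol of the gap at B3LYP-D3(BJ)/def2-SVP; against a gap's 0.3 kcal/mol, a barrier's own median move is 6.6 kcal/mol: twice as much or more; these numbers leave aside how near either level comes to the truth. This pair's gap moves by 0.7 kcal/mol, within the allowance of 0.7 kcal/mol; at B3LYP-D3(BJ)/def2-SVP the two are too close to call; at ωB97M-V/def2-TZVP the phenyl member has the lower barrier.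

How often such an estimate holds was counted on some computed cases of the class; for further cases it may hold less often.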